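`C[C@@:8]1(C(F)(F)F)[CH2:3][O:2][C:7]1=O`

C8 carries a methyl group and a trifluoromethyl group, and its two remaining bonds go to the ring atoms C3 and C7. C3 is a methylene end bonded to the ring oxygen O2, and O2 is bonded in turn to the carbonyl carbon C7, which closes the ring back onto C8. The ring in the reactant has four members, and its one oxygen outside the ring sits on the carbonyl carbon. The step as drawn is `C[C@@:8]1(C(F)(F)F)[CH2:3][O:2][C:7]1=O>>C[C:8](C(F)(F)F)=[CH2:3].O=[C:7]=[O:2]`. The step drawn here, read from left to right, is a loss of carbon dioxide from a beta-lactone ([2+2] cycloreversion to an alkene).

Reading the two sides against each other, C8-C7 and C3-O2 break and the ring is lost. C8-C3 rises to a double bond, and O2-C7 rises to a double bond. Every one of the four ring bonds is involved, while the two substituents stay on C8 throughout the drawn change. On the right-hand side, `[CH2:3]=[C:8](C)C(F)(F)F` is the alkene with the methyl and trifluoromethyl groups on C8 and a methylene end at C3, and `O=[C:7]=[O:2]` is carbon dioxide, made up of C7, O2 and the former carbonyl oxygen.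

A blind forecast, made with no number in hand, expected a single stage through one transition state, with the two ring bonds breaking out of step. The forecaster reasoned that C3-O2 was the weaker and more polarized of the two ring bonds and that it should stretch first. The forecaster pictured this cleavage building positive character at C3 and negative charge on the carboxylate-like part. The trifluoromethyl group was thought to disfavour positive character on C8, and that would argue against C8-C7 breaking first. The forecaster judged that the transition state would be central. The forecaster argued that the release of carbon dioxide should ease the climb, and it expected the trifluoromethyl group to raise the barrier slightly through developing zwitterionic character.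

Two questions guide the reading of the path: where along it does the transition state lie, and how do the two ring bonds compare as it is crossed? The level is B3LYP-D3(BJ)/def2-SVP in the gas phase and the energies are given in electronic energy, unless something else is named; a barrier is counted from the minimum at the reactant end of the path. By bond order is meant the Wiberg bond order in the IAO basis. Concerning the overall form of the path, the blind forecast that the path would run in one stage holds: the path runs in one stage.

The first thing to look at is the pair of ring bonds on the way up the climb, and what each has kept of its bond order. In the calculated path, at 49% of the stretch of the path in which the bonds change the electronic energy at B3LYP-D3(BJ)/def2-SVP in the gas phase is 39.4 kcal/mol above the minimum at the reactant end of the path, with C8-C7 at 1.84 Å (bond order 0.53), C3-O2 at 1.99 Å (0.40).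

Where does the transition state lie? The transition state comes at 55% of the stretch of the path in which the bonds change. The climb to it amounts to a barrier of 40.2 kcal/mol in electronic energy above the minimum at the reactant end of the path at B3LYP-D3(BJ)/def2-SVP in the gas phase. Beside it stands a barrier of 44.1 kcal/mol in electronic energy above the minimum at the reactant end of the path at ωB97M-V/def2-TZVP//B3LYP-D3(BJ)/def2-SVP in the gas phase. For the height of the climb, the blind forecast of 42.0 kcal/mol for the barrier in electronic energy above the minimum at the reactant end of the path at B3LYP-D3(BJ)/def2-SVP in the gas phase lies 1.8 kcal/mol over the calculated value and counts as a hit. The blind forecast that the transition state would be central holds: judged by how far the bond changes have come, the transition state is central.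

How do the two ring bonds compare along the path? C3-O2 reaches half of its change at 46% of the stretch of the path in which the bonds change, and C8-C7 reaches half of its change at 55% of that stretch. At the transition state, C8-C7 is less advanced than C3-O2. As to the sequence, the blind forecast that C3-O2 would change before C8-C7 along the path has the numbers leaning in its favour: they put C3-O2 ahead, though not by enough on every measure for a firm call.

The next thing to look at is what the two ring bonds have kept of their bond order on the far side of the transition state, at the last point of the stretch in which they change. In the calculation, at 100% of the stretch of the path in which the bonds change the electronic energy at B3LYP-D3(BJ)/def2-SVP in the gas phase is 14.1 kcal/mol above the minimum at the reactant end of the path, with C8-C7 at 2.27 Å (bond order 0.06), C3-O2 at 2.25 Å (0.03). The point at 100% of that stretch is not the path's end: its energy stands 31.0 kcal/mol above the minimum at the product end of the path. The calculation gives a reaction energy of -16.9 kcal/mol in electronic energy between the minima at the two ends of the path at B3LYP-D3(BJ)/def2-SVP in the gas phase.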